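`C=[CH:6][CH2:5][NH:3]CO`

Three bonds are redrawn in this step, and all of them meet at two carbons and one hydrogen. C5-H5 breaks, C5-C6 breaks, and C6-H5 forms. The whole change, with labels on the reacting atoms, is `C=[CH:6][CH2:5][NH:3]CO>>[H]/[C-:5]=[NH+:3]/CO.C=[CH2:6]`.

What does that do to the molecule? The reactant `C=[CH:6][CH2:5][NH:3]CO` carries a vinyl group on C5, and C5 is also bonded to N3. When H5 passes from C5 to C6 and the link between these two carbons is given up, the vinyl group leaves with H5 as `C=C`. What remains is `[H]/[C-:5]=[NH+:3]/CO`, drawn with a negative formal charge on C5 and a positive one on N3. In the drawn structures C5-N3 rises to a double bond.

Which atoms have to come close at the saddle point? C5, C6 and H5 are the atoms whose bonds are redrawn. At the saddle point the reacting atoms form a ring of three atoms.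

At which level were the structures found? The saddle point and the minima on both sides of it were optimised at B3LYP-D3(BJ)/def2-SVP in the gas phase. Every other level named below is a single point on those structures. For what comes next, energies are given in electronic energy at B3LYP-D3(BJ)/def2-SVP in the gas phase, unless something else is named, and a barrier is counted from the minimum at the reactant end of the path.

How high is the barrier, and how much does the number move when the level is changed? The shifts are taken up ahead of the barriers themselves.

What does the dispersion term do? The calculation gives its answer directly: at B3LYP-D3(BJ)/def2-SVP, in electronic energy, the D3(BJ) dispersion term moves the barrier, counted from the minimum at the reactant end of the path, by 0.2 kcal/mol, which counts as about the same.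

What happens on going to the next level? According to the calculation, in electronic energy in the gas phase, the change from B3LYP-D3(BJ)/def2-SVP to M06-2X/def2-TZVP//B3LYP-D3(BJ)/def2-SVP raises the barrier, counted from the minimum at the reactant end of the path, by 5.1 kcal/mol.

And at the remaining level? Here the calculation finds that in electronic energy in the gas phase, the change from B3LYP-D3(BJ)/def2-SVP to ωB97M-V/def2-TZVP//B3LYP-D3(BJ)/def2-SVP raises the barrier, counted from the minimum at the reactant end of the path, by 4.3 kcal/mol.

Where do the barriers themselves stand, level by level? The calculation finds that, keeping the structures of the saddle point and of the minima on both sides as B3LYP-D3(BJ)/def2-SVP gave them, the barrier in electronic energy above the minimum at the reactant end of the path in the gas phase is 76.7 kcal/mol at B3LYP-D3(BJ)/def2-SVP, 76.5 kcal/mol at B3LYP/def2-SVP, 81.8 kcal/mol at M06-2X/def2-TZVP and 81.0 kcal/mol at ωB97M-V/def2-TZVP.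

How much energy separates the two ends of the path? At the level of the structures the calculation gives a reaction energy of 54.5 kcal/mol in electronic energy between the minima at the two ends of the path at B3LYP-D3(BJ)/def2-SVP in the gas phase. With the dispersion term left out it gives a reaction energy of 53.1 kcal/mol in electronic energy between the minima at the two ends of the path at B3LYP/def2-SVP//B3LYP-D3(BJ)/def2-SVP in the gas phase. The next level yields a reaction energy of 53.9 kcal/mol in electronic energy between the minima at the two ends of the path at M06-2X/def2-TZVP//B3LYP-D3(BJ)/def2-SVP in the gas phase. The remaining level yields a reaction energy of 52.3 kcal/mol in electronic energy between the minima at the two ends of the path at ωB97M-V/def2-TZVP//B3LYP-D3(BJ)/def2-SVP in the gas phase.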